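Two bonds have to be made in `CC[C:2]#[N+:9][CH2-:7].COC(=O)C[C:8]#[C:6]C>>CC[C:2]1=[N:9][CH2:7][C:6](C)=[C:8]1CC(=O)OC`: C2-C8 and C7-C6. Nothing has to be broken outright, though C8-C6, the triple bond of the alkyne, drops to a double bond. As drawn, from left to right, this step is a 1,3-dipolar cycloaddition of a nitrile ylide to an alkyne.

Take the left side. In `CC[C:2]#[N+:9][CH2-:7]`, C2 carries the ethyl group and is triply bonded to N9, which has the formal plus charge, and C7 is the methylene end with the formal minus charge. In `COC(=O)C[C:8]#[C:6]C`, C6 carries the methyl group and C8 carries the side chain with the ester group. The pairing as drawn is plain: the ethyl-bearing carbon C2 meets C8, the carbon with the side chain, and the methylene C7 meets C6, the carbon with the methyl group.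

Now the right side. The product holds a five-membered ring with one nitrogen in it, built from three atoms of one starting molecule and two of the other. C2 is double bonded to N9, C7 is a ring methylene between N9 and C6, and C6 is double bonded to C8, which keeps the side chain. The formal charges of the left side are gone, and the product is drawn neutral.

What the drawing cannot tell me is a place on the path and a height. Bond orders are Wiberg bond orders in the IAO basis. The setting, unless another is named: electronic energy, B3LYP-D3(BJ)/def2-SVP, the gas phase, with a barrier measured from the complex of the two partners.

Start with C2-C8 and C7-C6: the point at 2% of the stretch of the path in which the bonds change has an electronic energy at B3LYP-D3(BJ)/def2-SVP in the gas phase of 10.0 kcal/mol above the complex of the two partners, with 2.70 Å for C2-C8 (bond order 0.06), 2.84 Å for C7-C6 (0.06).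

Where does the transition state lie? The transition state comes at 28% of the stretch of the path in which the bonds change. Read C2-C8 and C7-C6 there once again: the point at 28% of the stretch of the path in which the bonds change has an electronic energy at B3LYP-D3(BJ)/def2-SVP in the gas phase of 14.0 kcal/mol above the complex of the two partners, with 2.46 Å for C2-C8 (bond order 0.20), 2.49 Å for C7-C6 (0.20).

How far have the bond changes come at that point? Judged by how far the bond changes have come at the transition state, 20% on average (under 40% early, over 60% late), the transition state is early; the per cent of the stretch says where it lies on the way, which is another measure.

The height is what I look for when planning a step. How high is the barrier? The calculation has a barrier that comes to 14.0 kcal/mol in electronic energy above the complex of the two partners at B3LYP-D3(BJ)/def2-SVP in the gas phase. Next to it stands a barrier that comes to 14.5 kcal/mol in electronic energy above the complex of the two partners at ωB97M-V/def2-TZVP//B3LYP-D3(BJ)/def2-SVP in the gas phase.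

The path has a single stage.

The point at 28% of the stretch of the path in which the bonds change is not the path's end: its energy stands 99.5 kcal/mol above the minimum at the product end of the path. The step has a reaction energy that comes to -85.5 kcal/mol in electronic energy between the minima at the two ends of the path at B3LYP-D3(BJ)/def2-SVP in the gas phase.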